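`Brc1ccc(/[CH:1]=[CH:6]/[CH2:3][B:7]2OCCO2)cc1>>Brc1ccc([C@H:1]([CH:6]=[CH2:3])[B:7]2OCCO2)cc1`

`c1ccc(C/[CH:1]=[CH:6]/[CH2:3][B:7]2OCCO2)cc1>>c1ccc(C[C@@H:1]([CH:6]=[CH2:3])[B:7]2OCCO2)cc1`

One class holds both reactions shown: taken from left to right as drawn, either one is a 1,3-borotropic shift of an allylboron compound.

One thing separates the two structures: the group on C1. The 4-bromophenyl member has a 4-bromophenyl ring there, joined to C1 through a ring carbon, with the bromine at the opposite end of that ring. The benzyl member has a benzyl group there, joined to C1 through its methylene carbon, and that carbon puts one atom between C1 and the phenyl ring.

On the left-hand side of each reaction stands an allylboron compound: boron atom B7 sits on the methylene carbon C3, C3 is joined to C6, and a double bond links C6 to C1. The boron belongs to a five-membered ring with two oxygens and two carbons. On the right-hand side stands an isomer with B7 on C1 and a vinyl group, made up of C6 and C3, on that same carbon; C3 is now a methylene end.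

The bond changes are the same in both reactions. B7-C1 is a new bond, and B7-C3 is lost. C3-C6 rises to a double bond, and C6-C1 drops to a single bond. The changed group stands directly on C1, an atom whose bonds change: on the left-hand side it is on an end of the double bond, and on the right-hand side it shares its carbon with B7 and the vinyl group.

Only the kind of energy changes; level and medium stay B3LYP-D3(BJ)/def2-SVP and the gas phase; the structures of reactants and products were optimised once, at B3LYP-D3(BJ)/def2-SVP, and their harmonic frequencies come from that level too; lower means more negative or less positive, and a lower member is named only where the two differ by more than 1.0 kcal/mol; a reaction energy is, for both members, the difference between the reactant and the product, each at its lowest located minimum, left-hand side subtracted from right-hand side; the conditions behind a free energy are an ideal gas at 1 atm for each molecule, and 298.15 K.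

The 4-bromophenyl member's reaction energy in electronic energy amounts to 6.1 kcal/mol, the benzyl member's to 1.6 kcal/mol: a difference of 4.5 kcal/mol, and the benzyl member lies lower.

In free energy the reaction energy of the 4-bromophenyl member is 5.7 kcal/mol and that of the benzyl member 1.4 kcal/mol; the benzyl member's reaction energy is the lower of the two, by 4.3 kcal/mol.

The benzyl member's reaction energy less the 4-bromophenyl member's equals the energy of an exchange on paper, in which the benzyl member's reaction runs forwards and the 4-bromophenyl member's backwards.

From electronic energy to free energy, -0.4 kcal/mol is the shift of the 4-bromophenyl member's reaction energy and -0.2 kcal/mol that of the benzyl member's; with its sign, the difference is -4.5 kcal/mol before and -4.3 kcal/mol after the change, 0.2 kcal/mol apart.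

The count for this class covers 88 pairs built from 89 reactions: a pair's difference changes by a median of 1.5 kcal/mol, against 0.7 kcal/mol for a reaction energy alone, both as sizes; in eight pairs out of ten the change is 2.0 kcal/mol or less; for the 69 pairs that can be ranked in electronic energy, the ranking in free energy is the same in 63, reversed in none and too close to call in 6; this pair is part of that count.

For one more pair from the class, carry the difference in electronic energy over unchanged; eight times out of ten the difference in free energy lies within 2.0 kcal/mol of that; of the 69 ranked pairs the ranking survives in 63; in this class one reaction energy alone shifts no more than a difference changes: 0.7 kcal/mol against 1.5 kcal/mol in the median; the 2.0 kcal/mol reflects how the differences scatter, not how accurate the harmonic treatment is.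

For this pair the rule is off by 0.2 kcal/mol, a miss within the 2.0 kcal/mol that covers eight pairs in ten; the benzyl member stays the lower member, in electronic energy and in free energy.

How often such an estimate holds was counted on some computed cases of the class; for further cases it may hold less often.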